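Student: How high does the barrier come out when the open chain `C/[CH:2]=[CH:3]\[CH:9]=[C:8](N)N` closes to the four-membered ring `CC1C=CC1(N)N`, and how near did a forecast from the structures alone come?

Tutor: Begin where the forecaster began. On seeing the structures, the forecaster thought of a ring closure in which the two ends of a four-carbon chain join. The forecaster pictured the two end carbons turning in the same sense as they approach. It reasoned that the small ring would be costly to build. The forecaster argued further that the two amino groups on C8 should give up their conjugation with the chain once that carbon becomes saturated. The closure was therefore expected to cost energy. The forecaster thought that the amino groups would ease the climb somewhat, but it judged that twisting the ends and building the ring would set the height. Its barrier was expected to stay near that of the unsubstituted closure. For the new bond the forecaster expected an intermediate length at the saddle point. It reasoned that a closure costing energy should have a transition state lying toward the product side.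

Now the structures as drawn. In `C/[CH:2]=[CH:3]\[CH:9]=[C:8](N)N>>C[CH:2]1[C:8](N)(N)[CH:9]=[CH:3]1` the bond C8-C2 forms, and the reacting atoms C2, C3, C9 and C8 make up a ring of four. C8-C9 drops to a single bond, C9-C3 rises to a double bond, and C3-C2 drops to a single bond. C2 carries the methyl group and C8 the two amino groups.

What does the saddle point look like? The calculation gives C8-C2 measuring 2.25 Å at the transition state, and it gives C8-C2 measuring 1.60 Å at the product end of the path. A word on terms: by bond order is meant the Wiberg bond order in the IAO basis, by charge the IAO charge, at B3LYP-D3(BJ)/def2-SVP. The calculation finds a C8-C2 bond order of 0.43 at the transition state, and C8-C2 has made 44% of its change in bond order. Around the ring it gives a C8-C9 bond order of 1.19, a C9-C3 bond order of 1.63 and a C3-C2 bond order of 1.30. The vibration along the path has a single imaginary frequency of 492i cm-1, and the path runs in one stage.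

Now the heights. Here energies are given in electronic energy at ωB97M-V/def2-TZVP//B3LYP-D3(BJ)/def2-SVP in the gas phase, unless something else is named, and a barrier is counted from the minimum at the reactant end of the path. The calculation gives a barrier of 50.9 kcal/mol in electronic energy above the minimum at the reactant end of the path at ωB97M-V/def2-TZVP//B3LYP-D3(BJ)/def2-SVP in the gas phase. For the closure as a whole it gives a reaction energy of 15.8 kcal/mol in electronic energy between the minima at the two ends of the path at ωB97M-V/def2-TZVP//B3LYP-D3(BJ)/def2-SVP in the gas phase.

That leaves the verdicts, item by item. On the length of the new bond: the blind forecast of 2.15 Å for C8-C2 at the transition state came out 0.10 Å too short, which counts as a hit. On the place of the saddle point along the path: the blind forecast that the transition state would be late does not hold: the saddle point is central. On the barrier: the blind forecast of 40.0 kcal/mol for the barrier in electronic energy above the minimum at the reactant end of the path at ωB97M-V/def2-TZVP//B3LYP-D3(BJ)/def2-SVP in the gas phase came out 10.9 kcal/mol too low.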